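`COC(OC)[C:2](=[O:8])[C:4]1=[C:9]([CH3:5])CCC1>>COC(OC)/[C:2]([OH:8])=[C:4]1\CCC[C:9]1=[CH2:5]`

`Fc1cccc([C:2]([C:4]2=[C:9]([CH3:5])CCC2)=[O:8])c1>>Fc1cccc(/[C:2](=[C:4]2\CCC[C:9]2=[CH2:5])[OH:8])c1`

The pair shown is made of two reactions of a single class: each time, from left to right as drawn, a [1,5] sigmatropic shift of hydrogen from a methyl group, cis to the carbonyl group, to the oxygen of an enone or enal, giving a dienol.

The single change between the two structures is the group on C2: a dimethoxymethyl group in the dimethoxymethyl member, a 3-fluorophenyl group in the 3-fluorophenyl member. On the left-hand side of each reaction stands an enone. C2 is its carbonyl carbon, double-bonded to O8 and joined to C4. C4 and C9 are the two ends of the ring double bond, and C9 carries the methyl carbon C5, with H5 as one of its three hydrogens. On the right-hand side stands a dienol, with a hydroxyl group on C2 and a methylene end at C5.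

Reading one side against the other, the same bonds change in both members. H5-O8 forms and H5-C5 breaks. C5-C9 rises to a double bond, and C4-C2 rises to a double bond. C9-C4 drops to a single bond, and C2-O8 drops to a single bond.

The changed group is bonded to C2 on both sides, so it stands directly on an atom whose bonds change. On the left that atom is the carbonyl carbon; on the right it is the hydroxyl-bearing end of the C4-C2 double bond. In the dimethoxymethyl member, the atom bonded to C2 is a carbon bearing two methoxy groups, whose oxygens lie one atom further off. In the 3-fluorophenyl member, it is a ring carbon, and the fluorine stands further off, meta to that carbon.

In the solvent model no structure is relaxed again: reactants and products stand as optimised in the gas phase; a difference of 1.0 kcal/mol or less is too close to call; above that, the lower reaction energy is the more negative or less positive one; right-hand side less left-hand side, taken between the reactant and the product, each at its lowest located minimum: that is either member's reaction energy; only the medium changes; the reaction energies stay electronic and at B3LYP-D3(BJ)/def2-SVP.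

Taken in the gas phase, the reaction energy is 12.2 kcal/mol in the dimethoxymethyl member's case and 12.1 kcal/mol in the 3-fluorophenyl member's: a difference of 0.1 kcal/mol, too close to call.

The reaction energies in a conductor-like polarizable continuum model of toluene are 11.4 kcal/mol (the dimethoxymethyl member) and 12.7 kcal/mol (the 3-fluorophenyl member); the two differ by 1.3 kcal/mol, with the dimethoxymethyl member the lower.

Subtracting the dimethoxymethyl member's reaction energy from the 3-fluorophenyl member's gives the energy of a formal exchange: the 3-fluorophenyl member's reaction forwards, the dimethoxymethyl member's backwards.

The step from the gas phase to the conductor-like model of toluene changes the reaction energy of the dimethoxymethyl member by -0.8 kcal/mol and that of the 3-fluorophenyl member by +0.6 kcal/mol: the difference goes from -0.1 kcal/mol to +1.3 kcal/mol, a change of 1.4 kcal/mol.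

For 148 counted pairs from 120 reactions of the class, a pair's difference changes by a median of 0.2 kcal/mol, against 0.5 kcal/mol for a reaction energy alone, both as sizes; in eight pairs out of ten the change is 0.4 kcal/mol or less; 89 pairs can be ranked in the gas phase, and in the conductor-like model of toluene the ranking is unchanged in 86, reversed in none and lost, as too close, in 3; this pair was itself counted for the class.

Given a further pair from this class, take the difference in the conductor-like model of toluene to be its value in the gas phase: within 0.4 kcal/mol of that value eight times out of ten; the lower member stays the lower in 86 of 89 pairs that can be ranked; for a single reaction energy the median shift is 0.5 kcal/mol: at least twice a difference's 0.2 kcal/mol; the counts compare one setting with the other and give no verdict on the continuum model.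

This pair: a change of 1.4 kcal/mol in the difference, outside the 0.4 kcal/mol that covers eight pairs in ten; in the gas phase no lower member can be named, while in the conductor-like model of toluene the dimethoxymethyl member lies lower.

How often such an estimate holds was counted on some computed cases of the class; for further cases it may hold less often.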